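The drawing `C[C:5]#[N+:4][CH-:1]/[C:8](C)=[N:2]/c1cccc(Cl)c1>>C[c:5]1[n:4][cH:1][c:8](C)[n:2]1-c1cccc(Cl)c1` puts a methyl group on C5, a second methyl group on C8 and a meta-chlorophenyl group on N2. As drawn, from left to right, this step is a ring closure of a C-imidoyl nitrile ylide to an imidazole. In the ylide, C5 carries a triple bond to N4, and N4 bears the formal positive charge. C1, bonded to N4, bears one hydrogen and the formal negative charge. C1 is also bonded to C8, and C8 holds a double bond to N2. As drawn, N2 has two neighbours, C8 and the aryl carbon, and C5 has two, N4 and the methyl carbon. The new bond is C5-N2, which gives N2 a third neighbour. In the same step, C8-N2 drops to a single bond and C1-C8 rises to a double bond. C5-N4, triple in the ylide, is drawn double in the imidazole. The imidazole is a ring of five atoms and carries no formal charge. As its zero a barrier has the reactant at its lowest located minimum; one level serves throughout, B3LYP-D3(BJ)/def2-SVP, and the energies are electronic; a solvent model enters by single points alone, on the geometries optimised in the gas phase. This step's barrier stands at 1.3 kcal/mol in the gas phase and at 2.0 kcal/mol in a conductor-like polarizable continuum model of toluene; that makes a shift of +0.7 kcal/mol. With 64 steps of this class counted, the barrier shifts by a median of +0.5 kcal/mol, in eight of ten steps by +0.2 kcal/mol to +0.8 kcal/mol; this step, itself counted, lies within that span. Should a further step of the class come up, the class's rule gives that step's barrier in the conductor-like model of toluene as the one in the gas phase plus 0.5 kcal/mol; the margin that goes with the estimate is 0.3 kcal/mol (so far does the span reach from its median); what the margin covers is the shift's spread among the counted steps, not a model's error; with 0.3 kcal/mol of margin on 0.5 kcal/mol, eight cases of ten share the sign of the shift, while its size runs from +0.2 kcal/mol to +0.8 kcal/mol. On the present step 1.3 kcal/mol plus 0.5 kcal/mol comes out at 1.8 kcal/mol; in the conductor-like model of toluene the calculation finds 2.0 kcal/mol, and that leaves 0.2 kcal/mol, inside the margin; had nothing been added, 0.7 kcal/mol would lie between the two.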